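The 2-fluorophenyl member is drawn as `C[C:2]1(C)[CH:4]=[CH:1][CH:6]=[C:5](c2ccccc2F)[S:3]1>>C[C:2](C)=[CH:4]/[CH:1]=[CH:6]\[C:5](c1ccccc1F)=[S:3]`, and the ethoxy member as `CCO[C:5]1=[CH:6][CH:1]=[CH:4][C:2](C)(C)[S:3]1>>CCO[C:5](/[CH:6]=[CH:1]\[CH:4]=[C:2](C)C)=[S:3]`. The two reactions shown share their class: either one, taken from left to right as drawn, is a six-electron ring opening of a 2H-thiopyran, in which the bond from sulfur to the saturated ring carbon breaks, to an open-chain thiocarbonyl compound with a cis middle double bond.

The single change between the two structures is the group on C5. In the 2-fluorophenyl member, the atom bonded to C5 is a carbon of a benzene ring, and the fluorine atom stands on the benzene carbon adjacent to it. In the ethoxy member, the atom bonded to C5 is an oxygen atom, which carries an ethyl group. The left-hand side of each reaction is a six-membered ring of one sulfur atom and five carbon atoms. Its atoms run S3, C2, C4, C1, C6, C5 and back to S3, and C2, the saturated ring carbon, bears two methyl groups. The right-hand side is an open chain of the same six atoms, with S3 at one end and C2 at the other. In both reactions, S3-C2 breaks, and the right-hand side has no bond between atoms that are unbonded on the left-hand side. C4-C1 and C6-C5 each drop to a single bond. C2-C4, C1-C6 and S3-C5 each rise to a double bond. The varied group sits on C5 on both sides, so it stands directly on an atom whose bonds change. On the left-hand side, C5 is the ring carbon next to S3, one end of the bond that breaks. On the right-hand side, C5 is the thiocarbonyl carbon, at the chain end that holds S3.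

Either member's reaction energy is a difference between the reactant and the product, each at its lowest located minimum: right-hand side less left-hand side; the four reaction energies are electronic energies, computed for the gas phase; which member has the lower, that is the more negative, reaction energy is said only for differences above 1.0 kcal/mol; the four numbers rest on the structures optimised at B3LYP-D3(BJ)/def2-SVP. Taken at B3LYP/def2-SVP, the reaction energy is 9.6 kcal/mol in the 2-fluorophenyl member's case and -5.0 kcal/mol in the ethoxy member's: a difference of 14.6 kcal/mol, and the ethoxy member lies lower. At B3LYP-D3(BJ)/def2-SVP the 2-fluorophenyl member shows a reaction energy of 13.6 kcal/mol, the ethoxy member one of -1.3 kcal/mol: the ethoxy member is lower in reaction energy by 14.9 kcal/mol. The difference, the ethoxy member's reaction energy less the 2-fluorophenyl member's, is itself a reaction energy: that of a formal exchange, the ethoxy member's reaction run forwards and the 2-fluorophenyl member's run backwards. The shifts from B3LYP/def2-SVP to B3LYP-D3(BJ)/def2-SVP are +4.0 kcal/mol (the 2-fluorophenyl member) and +3.7 kcal/mol (the ethoxy member); that takes the difference from -14.6 kcal/mol to -14.9 kcal/mol: a change of 0.3 kcal/mol. The count for this class covers 263 pairs built from 242 reactions: 0.3 kcal/mol is the median size of a difference's change, 3.0 kcal/mol that of a reaction energy's shift; in eight pairs out of ten the change is 1.5 kcal/mol or less; 220 pairs can be ranked at B3LYP/def2-SVP, and at B3LYP-D3(BJ)/def2-SVP the ranking is unchanged in 215, reversed in none and lost, as too close, in 5; that count includes this pair. For a pair of the class that was not counted, take the difference as it stands at B3LYP/def2-SVP and use that value at B3LYP-D3(BJ)/def2-SVP: eight pairs out of ten stay within 1.5 kcal/mol; in 215 of the 220 ranked pairs the lower member stays the same; for a single reaction energy the median shift is 3.0 kcal/mol, two times the difference's 0.3 kcal/mol or more; agreement between the two settings is counted; the accuracy of either level is a separate matter. In this pair the difference changes by 0.3 kcal/mol, within the rule's 1.5 kcal/mol; and the ethoxy member keeps the lower reaction energy from B3LYP/def2-SVP to B3LYP-D3(BJ)/def2-SVP.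

How often such an estimate holds was counted on some computed cases of the class; for further cases it may hold less often.

B3LYP-D3(BJ)/def2-SVP puts the reaction energies too low: on the same geometries ωB97M-V/def2-TZVP gives +20.1 kcal/mol for the 2-fluorophenyl member and +5.5 kcal/mol for the ethoxy member. In electronic energy the step for the ethoxy member is therefore uphill, not downhill.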